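The forecaster pictured one chain of six carbons in these structures. Here they are: `F[C@H:4]([CH2:9][CH:6]=[CH2:7])[C:2](c1ccccc1)=[CH2:5]>>F/[CH:4]=[C:2](\c1ccccc1)[CH2:5][CH2:7][CH:6]=[CH2:9]`. I read the reactant along its chain. C5 is doubly bonded to C2, C2 is joined to C4, and C4 is joined to C9. C9 is joined to C6, and C6 is doubly bonded to C7. The phenyl group sits on C2. The fluorine sits on C4. I compare the two sides next. C9-C4 breaks. C7-C5 forms. C4-C2 rises to a double bond, and so does C6-C9. C2-C5 drops to a single bond, and so does C7-C6. That is my reading of the drawing, and I commit to it.

As drawn, from left to right, this step is a Cope rearrangement.

Now the reasoning from the structures alone. The forecaster reasoned that all of this would happen in one concerted event. The forecaster pictured the two allyl halves lying eclipsed over one another in a boat arrangement of the six atoms. It reasoned that this eclipsing would bring C2 and C6 close. Repulsion between the two halves should push the barrier up. The phenyl group on C2 should spread the partial radical or charge character there and ease the barrier. The forecaster argued that the fluorine on C4 would weaken C9-C4 somewhat. The forecaster expected C9-C4 to be slightly longer than C7-C5 at the saddle point. The forecaster reasoned that the conjugation of the phenyl group with its double bond would persist in the product. The energy change should then be slight, and the transition state should be central, about midway along the path.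

I turn to the calculation, and I start with the climb. I fix the convention: energies are given in electronic energy at ωB97M-V/def2-TZVP//B3LYP-D3(BJ)/def2-SVP in the gas phase and a barrier is counted from the reactant at its lowest located minimum, unless something else is named. The path computed for this step runs through the boat saddle point. The calculation gives a barrier of 47.4 kcal/mol above the reactant at its lowest located minimum, in electronic energy at ωB97M-V/def2-TZVP//B3LYP-D3(BJ)/def2-SVP in the gas phase. The blind forecast of 36.0 kcal/mol for the barrier in electronic energy above the reactant at its lowest located minimum at ωB97M-V/def2-TZVP//B3LYP-D3(BJ)/def2-SVP in the gas phase lies 11.4 kcal/mol under the calculated value. Across the whole step I note a 2.1 kcal/mol reaction energy between the reactant and the product, each at its lowest located minimum, in electronic energy at ωB97M-V/def2-TZVP//B3LYP-D3(BJ)/def2-SVP in the gas phase.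

Now the new bond. The optimised saddle point has C7-C5 measuring 2.16 Å at the transition state. The forecast of 2.05 Å for C7-C5 is 0.11 Å shorter than the calculated value and counts as a hit. The path ends with C7-C5 measuring 1.54 Å at the product end of the path.

On to the old bond. The path opens with C9-C4 measuring 1.54 Å at the reactant end of the path. At the saddle point I find C9-C4 measuring 2.15 Å at the transition state. The forecast of 2.15 Å for C9-C4 is exactly the calculated value and counts as a hit. I set the two side by side. C7-C5 at the transition state, 2.16 Å, and C9-C4, 2.15 Å, are about the same.

Next comes the bonding itself, where by bond order is meant the Wiberg bond order in the IAO basis, by charge the IAO charge, at B3LYP-D3(BJ)/def2-SVP. The two sigma bonds in play show a bond order of 0.44 for C7-C5 at the transition state and a bond order of 0.42 for C9-C4. Another pair shows a bond order of 1.46 for C6-C9 and a bond order of 1.36 for C4-C2. The remaining pair shows a bond order of 1.45 for C7-C6 and a bond order of 1.40 for C2-C5.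

I check the atoms at the ends of the two sigma bonds. C4 goes from 0.19 e on C4 at the reactant end of the path to 0.16 e on C4 at the transition state. C9 goes from -0.25 e on C9 at the reactant end of the path to -0.28 e on C9 at the transition state. C5 goes from -0.31 e on C5 at the reactant end of the path to -0.26 e on C5 at the transition state. C7 goes from -0.29 e on C7 at the reactant end of the path to -0.27 e on C7 at the transition state.

Now I ask how far each bond has come. C7-C5 has covered 44% of the way to its product bond order. C9-C4 has covered 57% of the way to its product bond order. On average the two forming and breaking bonds stand at 51% of their change in bond order. I also write down a synchronicity of 0.87 at the transition state.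

One question remains: where the saddle point stands on the path. The blind forecast that the transition state would be central holds: the transition state is central.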